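What does the step `Cl[C:4]#[CH:2].C1CO[BH:6]O1>>Cl/[CH:4]=[CH:2]/[B:6]1OCCO1` do at its reacting atoms, and how high is its barrier? The alkyne `[CH:2]#[C:4]Cl` bears chlorine on C4 and a hydrogen on C2, and these two carbons share a triple bond. The borane `[BH:6]1OCCO1` is a ring of five atoms: one boron, two oxygens and two carbons. Its boron, B6, stands between the two oxygens and carries H6. The step drawn here, read from left to right, is a hydroboration of an alkyne by a free monomeric borane, boron and hydrogen adding to one side over four centres. Two bonds form: C2-B6 joins the boron to the carbon bearing hydrogen, and C4-H6 places H6 on the carbon bearing chlorine. One bond breaks: B6-H6. In the product `Cl/[CH:4]=[CH:2]/[B:6]1OCCO1`, C2-C4 is a double bond, C2 bears the boron ring and one hydrogen, C4 bears chlorine and the former H6, and B6 bears C2 and its two oxygens. As drawn, chlorine and boron stand on opposite sides of that double bond. One level throughout, B3LYP-D3(BJ)/def2-SVP, geometries and harmonic frequencies included; 298.15 K, ideal gases at 1 atm each; in this class two molecules meet at the saddle point; each barrier is taken from the separated molecules. Zero-point energy, thermal enthalpy and entropy all change on the way up; the first two changes, and minus the temperature times the third, make the electronic barrier a free energy of activation. This step's barrier: 33.0 kcal/mol in electronic energy, 43.4 kcal/mol in free energy; the correction is +10.4 kcal/mol. Two molecules become one unit at the saddle point, so free motion turns into vibration: the entropy term alone comes to +11.4 kcal/mol. The class is counted over 76 steps: their median correction is +13.5 kcal/mol, and four in five of them fall between +10.9 kcal/mol and +14.5 kcal/mol; the step told here lies under that range. A margin of 2.6 kcal/mol around the electronic barrier plus 13.5 kcal/mol took in at least four in five of these steps: keep it for a further step. This step's own sum, 46.5 kcal/mol, misses the computed 43.4 kcal/mol by 3.1 kcal/mol: outside the margin.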